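Question: for the addition of methane `C` to `C[C-]=[N+]=C(C)C` giving `CC(C)=NC(C)C`, work out which bonds change, what the saddle point looks like and how high the barrier is.

How does one carbon-hydrogen bond of methane get shared out over the two ends of a three-atom unit? The labelled reaction is `C[C-:7]=[N+:9]=[C:1](C)C.[CH4:3]>>C[C:7](=[N:9][CH:1](C)C)[CH3:3]`. In the reactant, C7 carries a formal negative charge and one methyl group, N9 carries the formal positive charge, and C1 carries two methyl groups. In the product, C7 holds the methyl carbon C3 and C1 holds the former H3. Two bonds form, C3-C7 and C1-H3. One bond breaks, C3-H3. The drawn double bond C1-N9 drops to a single bond. The reacting atoms C1, N9, C7, C3 and H3 make a ring of five atoms at the transition state. Three things are open. How long are the three bonds at the saddle point? How far has each come in bond order? What does the whole step cost?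

The RGD1 data set gives the saddle point and the energies: electronic energies at B3LYP-D3/TZVP in the gas phase, each side as the set optimised it, each molecule on its own. Ours, on the set's geometries, are the bond orders (Wiberg, IAO basis) and the IAO charges, at B3LYP-D3(BJ)/def2-SVP. The set assigned the saddle point to this reaction with a trained classifier, and it reports no path followed from it at a DFT level.

On the hydrogen between its two carbons, the optimised structure has this: C3-H3 at the transition state, 1.43 Å, is longer than C1-H3, 1.34 Å. The carbon-carbon contact shows a C3-C7 distance of 2.50 Å at the transition state. On the two new bonds, the bond order of C3-C7 at the transition state, 0.33, is smaller than that of C1-H3, 0.47. On how far each has come: C3-C7 has made 32% of its change in bond order at the transition state, C1-H3 has made 51% of its change in bond order, and C3-H3 has made 51% of its change in bond order. The bond from nitrogen to the hydrogen-accepting carbon appears as C1-N9 with a bond order of 1.13. Does the saddle point look like the reactants or like the product? Over all three, on average the three forming and breaking bonds stand at 45% of their change in bond order at the transition state, and the saddle point is central.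

How high is the climb? The calculation finds a barrier of 41.2 kcal/mol above the separate reactants. How do the two sides compare? The addition comes with a -41.0 kcal/mol reaction energy. The way back, which splits methane off the imine again, has a reverse barrier above the product that comes to 82.2 kcal/mol.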